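How high is the barrier for this ring closure, and how far does it differ from one calculation to another?

Start with the ring of five reacting atoms at the saddle point, and read those atoms off the reaction as drawn: `C[C:8](C)=[S+:5][O-:2].C[C:3]#[C:4]c1ccc(Cl)cc1>>C[C:8]1(C)[S:5][O:2][C:3](C)=[C:4]1c1ccc(Cl)cc1`. Walking round that ring gives C8, S5, O2, C3, C4 and back to C8.

Three of those atoms come from `C[C:8](C)=[S+:5][O-:2]`. In that molecule C8 carries two methyl groups and a double bond to S5, S5 carries a formal positive charge, and O2, bound to S5 by a single bond, carries a formal negative charge. So the chain has two ends, C8 and O2, with S5 in the middle. The other two atoms come from `C[C:3]#[C:4]c1ccc(Cl)cc1`, which has a triple bond between C3 and C4, a methyl group on C3 and a para-chlorophenyl group on C4. That molecule carries no formal charge.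

Now look at the product, `C[C:3]1=[C:4](c2ccc(Cl)cc2)[C:8](C)(C)[S:5][O:2]1`. C8 is joined to C4 and O2 is joined to C3, so each end of the chain has taken one alkyne carbon and a ring closes. Two bonds form in this step: C8-C4 and O2-C3. The orientation can be read off the drawing too: the carbon with two methyl groups ends up beside the carbon with the aryl group, and the oxygen ends up on the carbon with the single methyl group. C8-S5 drops to a single bond. C4-C3 drops to a double bond, so C3 and C4 stay joined and each keeps its substituent. C8 then has four single bonds: two to methyl groups, one to S5 and one to C4. S5 has two single bonds, to C8 and O2, and the product as drawn carries no formal charges. Nothing leaves and nothing is added, so the product holds every atom of the two molecules.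

No structure was relaxed in a solvent: each number there rests on single points at the gas-phase geometries and is set against the gas phase; energies are electronic, at B3LYP-D3(BJ)/def2-SVP, the barrier counted from the complex of the two partners; 0.5 kcal/mol or less counts as about the same. The calculation gives this step a barrier of 23.9 kcal/mol in the gas phase. With the conductor-like model, acetonitrile raises the barrier by 1.6 kcal/mol; toluene raises it by 0.9 kcal/mol. With SMD, acetonitrile raises the barrier by 1.4 kcal/mol; toluene raises it by 0.6 kcal/mol. For each solvent the two continuum models, the conductor-like one and SMD, give barriers within 0.5 kcal/mol of each other. The charges are IAO charges. The labelled atoms are C8 with its two methyl groups, S5 and O2 of the sulfur-bearing molecule and the alkyne carbons C3 and C4; at them C8-C4 and O2-C3 form, C8-S5 drops to a single bond and C4-C3 drops to a double bond. Signs aside, the labelled atoms bear 0.32 e less charge at the transition state than at the reactant end of the path. Of every 100 steps computed alike whose labelled atoms bear over 0.10 e less charge, signs aside, at the transition state, acetonitrile in the conductor-like model lowers the barrier in 31, leaves it about the same in 35 and raises it in 34: this step is one of the 34 with the higher barrier; in SMD acetonitrile raises this step's barrier. A basis as small as def2-SVP describes oxidised sulfur poorly. With the geometries unchanged, a better level, ωB97M-V/def2-TZVP, gives this step a gas-phase barrier of 31.3 kcal/mol.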